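We begin at the reactant end of the path, where every bond is still the one drawn on the left of the board: `C1CC1[N+:3](=[CH2:1])[O-:5].CCCC[C:6]#[CH:2]>>CCCC[C:6]1=[CH:2][CH2:1][N:3](C2CC2)[O:5]1`. The step drawn here, read from left to right, is a 1,3-dipolar cycloaddition of a nitrone to an alkyne. Let us read the two partners atom by atom. The nitrone `[CH2:1]=[N+:3]([O-:5])C1CC1` has a methylene end, C1, joined by a double bond to N3. N3 bears the formal positive charge and the cyclopropyl ring, and it is also bonded to O5, which bears the formal negative charge. The alkyne `[CH:2]#[C:6]CCCC` has its triple bond between C2, the terminal carbon with its hydrogen, and C6, the carbon that carries the butyl chain.

Now we turn to the right-hand side of the board. The ring in `CCCC[C:6]1=[CH:2][CH2:1][N:3](C2CC2)[O:5]1` has five atoms: going round, we meet C1, N3, O5, C6 and C2. Two bonds form, C1-C2 and O5-C6. C1-N3 drops to a single bond. C2-C6 is drawn triple on the left and double on the right. The drawing of the ring carries formal charges on none of its atoms, and the cyclopropyl ring stays on N3 while the butyl chain stays on C6.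

The board leaves three things open for the calculation to settle: where the transition state lies, how high the barrier is, and how far the forming bonds have come there. We need its terms for all three. The level is B3LYP-D3(BJ)/def2-SVP in the gas phase, the energies are given in electronic energy and a barrier is counted from the complex of the two partners, unless something else is named. For the bonds, by bond order is meant the Wiberg bond order in the IAO basis.

Where along the path does the transition state lie? 40% of the stretch of the path in which the bonds change lies before the transition state. Take the pairs C1 with C2 and O5 with C6: once 40% of the stretch of the path in which the bonds change lies behind, the electronic energy at B3LYP-D3(BJ)/def2-SVP in the gas phase has come to 16.2 kcal/mol above the complex of the two partners; C1-C2 measures 2.13 Å (bond order 0.37), O5-C6 measures 2.20 Å (0.27).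

How high is the climb? The calculation gives a 16.2 kcal/mol barrier in electronic energy above the complex of the two partners at B3LYP-D3(BJ)/def2-SVP in the gas phase, with a 19.0 kcal/mol barrier in electronic energy above the complex of the two partners at ωB97M-V/def2-TZVP//B3LYP-D3(BJ)/def2-SVP in the gas phase right beside that.

How far have the two forming bonds come at the transition state? The two forming bonds have made 32% of their change in bond order at the transition state, on average: by that measure (under 40% early, over 60% late) it is early; where it lies on the way, in per cent of the stretch, is another measure. The path has a single stage.

Then we return to C1-C2 and O5-C6: once 99% of the stretch of the path in which the bonds change lies behind, the electronic energy at B3LYP-D3(BJ)/def2-SVP in the gas phase has come to 29.7 kcal/mol below the complex of the two partners; C1-C2 measures 1.54 Å (bond order 0.99), O5-C6 measures 1.47 Å (0.96). The path goes on beyond the point at 99% of that stretch: the energy there is still 10.4 kcal/mol above the minimum at the product end of the path. The calculation finds a reaction energy of -40.1 kcal/mol in electronic energy between the minima at the two ends of the path at B3LYP-D3(BJ)/def2-SVP in the gas phase.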